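Let us begin with the bonds that have to be made and broken in `C[Se:6]c1cccc(F)c1.C1CC1[C:9](=[O:2])[O:3][OH:5]>>C[Se@:6](c1cccc(F)c1)=[O:5].C1CC1[C:9]([OH:2])=[O:3]`: Se6-O5 and H5-O2 form, O5-H5 and O5-O3 break.

We read the structures across the board. The selenium atom Se6 in `C[Se:6]c1cccc(F)c1` carries a methyl group and a benzene ring with one fluorine. In `[O:2]=[C:9]([O:3][OH:5])C1CC1`, C9 bears a three-membered ring, the doubly bound O2 and the singly bound O3, and O3 is joined to O5, which carries H5. On the right, `C[Se@@:6](=[O:5])c1cccc(F)c1` has O5 on Se6, and `[O:3]=[C:9]([OH:2])C1CC1` has the former H5 on O2. As drawn, C9-O2 drops to a single bond and O3-C9 rises to a double bond. The step drawn here, read from left to right, is an oxidation of a selenide to the selenoxide by a peracid.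

The saddle point and the minima on both sides were optimised at B3LYP-D3(BJ)/def2-SVP, and each other level is a single point on those geometries. Here the level is B3LYP-D3(BJ)/def2-SVP in the gas phase, energies are told in electronic energy and a barrier is measured from the complex of the two partners, save where something else is named. What does going to each other level do to the barrier? Which way does each shift go, and by how much? And what becomes of the reaction energy?

We take the shifts one at a time, starting with the level that keeps the functional of the geometries and exchanges the basis set. In the calculation, with B3LYP-D3(BJ)/def2-SVP as the reference, B3LYP-D3(BJ)/6-31G(d)//B3LYP-D3(BJ)/def2-SVP gives a barrier, counted from the complex of the two partners, that is 1.2 kcal/mol lower, in electronic energy in the gas phase. Now we exchange functional and basis set at once. For the next level, with B3LYP-D3(BJ)/def2-SVP as the reference, PBE0-D3(BJ)/def2-TZVP//B3LYP-D3(BJ)/def2-SVP gives a barrier, counted from the complex of the two partners, that is 1.1 kcal/mol higher, in electronic energy in the gas phase. Two levels remain on our list. Taking the first of them, with B3LYP-D3(BJ)/def2-SVP as the reference, ωB97M-V/def2-TZVP//B3LYP-D3(BJ)/def2-SVP gives a barrier, counted from the complex of the two partners, that is 8.4 kcal/mol higher, in electronic energy in the gas phase. For the last one, with B3LYP-D3(BJ)/def2-SVP as the reference, ωB97X-D/def2-TZVP//B3LYP-D3(BJ)/def2-SVP gives a barrier, counted from the complex of the two partners, that is 7.7 kcal/mol higher, in electronic energy in the gas phase.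

Now the barriers themselves, in the same order. The calculation gives a barrier that comes to 13.4 kcal/mol above the complex of the two partners, in electronic energy at B3LYP-D3(BJ)/def2-SVP in the gas phase. Next to it we write a barrier that comes to 12.2 kcal/mol above the complex of the two partners, in electronic energy at B3LYP-D3(BJ)/6-31G(d)//B3LYP-D3(BJ)/def2-SVP in the gas phase. Then comes a barrier that comes to 14.5 kcal/mol above the complex of the two partners, in electronic energy at PBE0-D3(BJ)/def2-TZVP//B3LYP-D3(BJ)/def2-SVP in the gas phase. The next entry on the board is a barrier that comes to 21.8 kcal/mol above the complex of the two partners, in electronic energy at ωB97M-V/def2-TZVP//B3LYP-D3(BJ)/def2-SVP in the gas phase. We close the column with a barrier that comes to 21.1 kcal/mol above the complex of the two partners, in electronic energy at ωB97X-D/def2-TZVP//B3LYP-D3(BJ)/def2-SVP in the gas phase.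

How far apart do the two ends of the path lie? We start a new column with a -33.9 kcal/mol reaction energy between the minima at the two ends of the path, in electronic energy at B3LYP-D3(BJ)/def2-SVP in the gas phase. Beside it goes a -31.3 kcal/mol reaction energy between the minima at the two ends of the path, in electronic energy at B3LYP-D3(BJ)/6-31G(d)//B3LYP-D3(BJ)/def2-SVP in the gas phase. Then we note a -39.3 kcal/mol reaction energy between the minima at the two ends of the path, in electronic energy at PBE0-D3(BJ)/def2-TZVP//B3LYP-D3(BJ)/def2-SVP in the gas phase. The next entry is a -36.7 kcal/mol reaction energy between the minima at the two ends of the path, in electronic energy at ωB97M-V/def2-TZVP//B3LYP-D3(BJ)/def2-SVP in the gas phase. The column closes with a -39.0 kcal/mol reaction energy between the minima at the two ends of the path, in electronic energy at ωB97X-D/def2-TZVP//B3LYP-D3(BJ)/def2-SVP in the gas phase.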